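What sits on the reacting atoms, as drawn? The fluoro member is `C[C:9]([CH:7]=[CH2:5])=[CH2:4].FC[CH:2]=[O:1]>>C[C:9]1=[CH:7][CH2:5][O:1][C@@H:2](CF)[CH2:4]1`, and the 2-furyl member is `C[C:9]([CH:7]=[CH2:5])=[CH2:4].c1coc(C[CH:2]=[O:1])c1>>C[C:9]1=[CH:7][CH2:5][O:1][C@H:2](Cc2ccco2)[CH2:4]1`. Both start from the diene `[CH2:5]=[CH:7][C:9](=[CH2:4])C`, and its ends C4 and C5 meet the aldehyde carbon C2 and the oxygen O1. Which bonds must change? C4-C2 and C5-O1 form, C2-O1 drops to a single bond, C4-C9 and C7-C5 drop to single bonds, and C9-C7 rises to a double bond. The product holds a ring of six atoms. C2 bears a methylene, and that methylene bears the group that differs: a fluorine in one member, a 2-furyl ring in the other. Neither group stands on a reacting atom.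

What can a group do from that distance? The forecaster reasoned that the fluorine would withdraw electron density through the bonds and make the carbonyl a better acceptor for the diene. It thought the furyl ring would be close to neutral toward the carbonyl. The forecaster thought the ring might gain some contact with the diene, but it judged that gain to be outweighed by the fluorine. The forecaster expected the fluoro member to have the lower barrier, and it also guessed a size for the gap.

What follows is electronic energy at ωB97M-V/def2-TZVP on geometries from B3LYP-D3(BJ)/def2-SVP in the gas phase, with each barrier counted from the separated molecules, wherever nothing else is named. The blind forecast that the fluoro member would have the lower barrier holds: the barrier in electronic energy above the separated molecules at ωB97M-V/def2-TZVP//B3LYP-D3(BJ)/def2-SVP in the gas phase for the 2-furyl member, 22.8 kcal/mol, is higher than that for the fluoro member, 20.8 kcal/mol. The blind forecast of 1.5 kcal/mol for the gap by which the fluoro member would lie below the other, both barriers taken in electronic energy above the separated molecules at ωB97M-V/def2-TZVP//B3LYP-D3(BJ)/def2-SVP in the gas phase, came out 0.5 kcal/mol too small, which counts as a hit.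

What is the gap itself? In the calculation, the barrier in electronic energy above the separated molecules at ωB97M-V/def2-TZVP//B3LYP-D3(BJ)/def2-SVP in the gas phase of the fluoro member lies 2.0 kcal/mol below that of the 2-furyl member.

A gap in the barriers leaves open what happens at the transition states. The group hangs next to C2, and the bonds to ask about are C4-C2 and C5-O1. Bond orders are Wiberg bond orders in the IAO basis and charges are IAO charges, at B3LYP-D3(BJ)/def2-SVP. At the transition state of the fluoro member, C4-C2 is further along than C5-O1.

What of the two members side by side, at the bonds and at the reacting atoms? The two members are about the same in the mean share of their change in bond order that the two forming bonds have made, the charge on C4, the charge on C5, the charge on C2, the charge on O1 and the synchronicity, all at the transition state.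

Where does each step end? The reaction energy in electronic energy between the separate, relaxed molecules of the two sides at ωB97M-V/def2-TZVP//B3LYP-D3(BJ)/def2-SVP in the gas phase for the 2-furyl member, -30.1 kcal/mol, and that for the fluoro member, -30.6 kcal/mol, are about the same.

One check remains: the level that supplied the geometries. There, the barrier in electronic energy above the separated molecules at B3LYP-D3(BJ)/def2-SVP in the gas phase for the fluoro member, 14.1 kcal/mol, is lower than that for the 2-furyl member, 17.8 kcal/mol.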